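I start from the drawing: `C[CH:8]=[N+:1]=[N-:9].C[C:5]#[C:6]C=O>>C[C@@H:8]1[N:1]=[N:9][C:5](C)=[C:6]1C=O`. I read the left side group by group. C8 carries a methyl group and one hydrogen, and it is double-bonded to N1. N1 is the middle atom of the chain, and N9 is its far end. C5 and C6 are the two alkyne carbons. C5 carries a methyl group. C6 carries the formyl group. Now the right side. C8-C6 is a new bond. N9-C5 is a new bond. So the chain and the alkyne close a ring of five atoms. C8-N1 drops to a single bond. C6-C5 is a triple bond on the left and a double bond on the right. As drawn, from left to right, this step is a 1,3-dipolar cycloaddition of a diazo compound to an alkyne.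

What height should I give this step before I see any energy? The forecaster reasoned that the formyl group should lower the barrier. It reasoned that the methyl group on C5 should get in the way of N9. It also expected that methyl group to dull the alkyne slightly. And the energy of the whole step? The forecaster reasoned that a triple bond traded for sigma bonds should release energy. It expected the weak nitrogen-nitrogen pi bond of the ring to hold some of that back.

I commit to those two questions and turn to the calculation. I need the convention first. The level is ωB97M-V/def2-TZVP//B3LYP-D3(BJ)/def2-SVP in the gas phase, the energies are given in electronic energy and a barrier is counted from the separated molecules, unless something else is named. The calculation finds a barrier of 9.6 kcal/mol at ωB97M-V/def2-TZVP//B3LYP-D3(BJ)/def2-SVP in the gas phase, in electronic energy, above the separated molecules. For the height of the climb, the blind forecast of 14.0 kcal/mol for the barrier in electronic energy above the separated molecules at ωB97M-V/def2-TZVP//B3LYP-D3(BJ)/def2-SVP in the gas phase lies 4.4 kcal/mol over the calculated value.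

I keep the same geometries and change the method. On the geometries optimised at B3LYP-D3(BJ)/def2-SVP, the saddle point's and those of the minima on both sides, the barrier in electronic energy above the separated molecules in the gas phase comes to 5.5 kcal/mol at B3LYP-D3(BJ)/def2-SVP, 8.5 kcal/mol at B3LYP-D3(BJ)/def2-TZVP, 10.6 kcal/mol at M06-2X/def2-TZVP, 4.9 kcal/mol at PBE0-D3(BJ)/def2-SVP and 9.6 kcal/mol at ωB97M-V/def2-TZVP. I take each shift in turn. From B3LYP-D3(BJ)/def2-SVP to B3LYP-D3(BJ)/def2-TZVP//B3LYP-D3(BJ)/def2-SVP the barrier, counted from the separated molecules, rises by 3.0 kcal/mol; both barriers are in electronic energy in the gas phase. Then from B3LYP-D3(BJ)/def2-SVP to M06-2X/def2-TZVP//B3LYP-D3(BJ)/def2-SVP the barrier, counted from the separated molecules, rises by 5.1 kcal/mol; both barriers are in electronic energy in the gas phase. Last, from B3LYP-D3(BJ)/def2-SVP to PBE0-D3(BJ)/def2-SVP//B3LYP-D3(BJ)/def2-SVP the barrier, counted from the separated molecules, moves by 0.6 kcal/mol: the two values count as about the same; both barriers are in electronic energy in the gas phase.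

Where does the step lead? The path shows a -52.5 kcal/mol reaction energy at B3LYP-D3(BJ)/def2-SVP in the gas phase, in electronic energy, between the minima at the two ends of the path. It also shows a -58.1 kcal/mol reaction energy at ωB97M-V/def2-TZVP//B3LYP-D3(BJ)/def2-SVP in the gas phase, in electronic energy, between the minima at the two ends of the path. The step has a -62.4 kcal/mol reaction energy at ωB97M-V/def2-TZVP//B3LYP-D3(BJ)/def2-SVP in the gas phase, in electronic energy, between the separate, relaxed molecules of the two sides. The blind forecast of -41.0 kcal/mol for the reaction energy in electronic energy between the separate, relaxed molecules of the two sides at ωB97M-V/def2-TZVP//B3LYP-D3(BJ)/def2-SVP in the gas phase lies 21.4 kcal/mol over the calculated value.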